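At the reactant end of the path two separate molecules lie side by side in a complex. One is the bromo-substituted nitrile oxide `Br[C:2]#[N+:5][O-:8]`, a chain of four atoms in which bromine sits on C2, C2 is drawn with a triple bond to the positively charged N5, and N5 carries the negatively charged O8. The other is the unsaturated aldehyde `CC/[CH:7]=[CH:9]/C=O`, whose double bond C7-C9 bears an ethyl group on C7 and the formyl group on C9. The product `CC[C@@H:7]1[C:2](Br)=[N:5][O:8][C@H:9]1C=O` is a ring of five members that contains C7, C2, N5, O8 and C9 in this sequence. Reading the drawn structures against each other gives the list of changes. C2-C7 forms and O8-C9 forms, so the chain C2, N5, O8 is joined at its two ends to the two carbons of the alkene. C2-N5 drops to a double bond, and C7-C9 drops to a single bond. Bromine stays on C2, the ethyl group stays on C7 and the formyl group stays on C9. At the transition state the reacting atoms form a ring of five atoms, and the formyl group lies s-cis to the reacting double bond C7-C9.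

Three questions are open. How high is the barrier? Where on the path does the transition state lie? Do the two new bonds change together or one after the other?

Two conventions are needed for the answers. For the energies, barriers are counted from the complex of the two partners; unless something else is named they are given in electronic energy, in the gas phase, at B3LYP-D3(BJ)/def2-SVP. For the bonds, the bond orders are of Wiberg's kind, in the IAO basis.

The place to look near the top of the climb is the pair of gaps that must close, one at the carbon end and one at the oxygen end of the nitrile oxide: 26% into the stretch of the path in which the bonds change, the electronic energy at B3LYP-D3(BJ)/def2-SVP in the gas phase stands at 9.1 kcal/mol above the complex of the two partners; C2-C7 is 2.23 Å long (bond order 0.27), O8-C9 is 2.47 Å long (0.15). On the position of the saddle point, the transition state comes at 27% of the stretch of the path in which the bonds change. The calculation gives for the climb itself a barrier of 9.2 kcal/mol in electronic energy above the complex of the two partners at B3LYP-D3(BJ)/def2-SVP in the gas phase. A single-point energy on the same geometries yields a barrier of 13.1 kcal/mol in electronic energy above the complex of the two partners at ωB97M-V/def2-TZVP//B3LYP-D3(BJ)/def2-SVP in the gas phase.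

Beyond the saddle point the same two contacts remain the thing to watch, now with the energy counted on the product side of the top: 74% into the stretch of the path in which the bonds change, the electronic energy at B3LYP-D3(BJ)/def2-SVP in the gas phase stands at 14.3 kcal/mol below the complex of the two partners; C2-C7 is 1.62 Å long (bond order 0.89), O8-C9 is 1.98 Å long (0.61). What remains is the question of sequence, and the computed bond orders settle it: along the path O8-C9 lags behind C2-C7.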